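The two partners are `[CH:1]#[N+:8][O-:3]`, a three-atom chain in which C1 carries one hydrogen, N8 bears the formal positive charge and O3 the formal negative charge, and `CO[C:9]1=[CH:5]C(=O)CCC1`, a six-membered carbocycle. In the latter, C9 and C5 are joined by a double bond inside the ring. C9 carries a methoxy group and is bonded to a ring methylene; C5 carries one hydrogen and stands next to the ketone carbonyl carbon. The product `CO[C@@:9]12CCCC(=O)[C@@H:5]1[O:3][N:8]=[CH:1]2` keeps the six-membered ring and has a new five-membered ring attached to it along C9-C5.

Reading the two sides against each other gives the list of changes. C1-C9 forms, which joins the carbon terminus of the chain to the carbon that bears the methoxy group. O3-C5 forms, which joins the oxygen terminus to the carbon beside the carbonyl group. C9-C5 drops to a single bond. The triple bond drawn for C1-N8 becomes a double bond in the product. The reacting atoms C1, N8, O3, C5 and C9 make up a ring of five atoms at the transition state.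

Three questions remain open once the drawing has been read. Where on the path does the transition state lie? How far has each of the two new bonds come there? Do they change together or one after the other?

Two conventions are needed to follow the path: bond orders are Wiberg bond orders in the IAO basis and charges are IAO charges, and energies are given in electronic energy at B3LYP-D3(BJ)/def2-SVP in the gas phase, unless something else is named, and a barrier is counted from the complex of the two partners.

The place to look at is the top of the profile, and in particular the two contacts that close the ring, one at the methoxy-bearing carbon and one at the carbon next to the carbonyl group. In the calculation, at 34% of the stretch of the path in which the bonds change the electronic energy at B3LYP-D3(BJ)/def2-SVP in the gas phase is 23.6 kcal/mol above the complex of the two partners, with C1-C9 at 2.04 Å (bond order 0.40), O3-C5 at 2.34 Å (0.23). The height of this point is the path's own barrier, a barrier in electronic energy above the complex of the two partners at B3LYP-D3(BJ)/def2-SVP in the gas phase that comes to 23.6 kcal/mol. A single-point energy on the same geometries yields a barrier in electronic energy above the complex of the two partners at ωB97M-V/def2-TZVP//B3LYP-D3(BJ)/def2-SVP in the gas phase that comes to 26.6 kcal/mol.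

Beyond the top, what remains to be seen is how the carbon-oxygen contact stands at a point where the energy has come back close to that of the complex. On the product side, at 77% of the stretch of the path in which the bonds change the electronic energy at B3LYP-D3(BJ)/def2-SVP in the gas phase is 3.1 kcal/mol above the complex of the two partners, with C1-C9 at 1.57 Å (bond order 0.90), O3-C5 at 1.94 Å (0.65).

There remains the question of sequence for the two ring-closing bonds, which the computed bond orders settle over the whole stretch: along the path C1-C9 changes before O3-C5.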